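On seeing the structures, the forecaster thought of a shift in which six atoms pass bonding around a ring. Starting material is `C=C(COC(=C)OC)OC(C)C`, product is `C=C(CCC(=O)OC)OC(C)C`, and the labelled version for my own bookkeeping is `CO[C:6]([O:5][CH2:1][C:4](OC(C)C)=[CH2:7])=[CH2:2]>>CO[C:6](=[O:5])[CH2:2][CH2:7][C:4](OC(C)C)=[CH2:1]`.

What the drawing says. C2 is the methylene end of the double bond to C6, and C6 carries a methoxy group and O5. O5 is tied to the methylene carbon C1, C1 to C4, and C4 carries the isopropoxy group and the double bond to the methylene end C7. C2-C7 forms. O5-C1 breaks. C6-O5 rises to a double bond, which gives the ester carbonyl of the product, and C1-C4 rises to a double bond as well. C2-C6 drops to a single bond, and C4-C7 drops to a single bond. The reacting atoms C2, C6, O5, C1, C4 and C7 form a ring of six at the transition state, and the path treated here is the boat.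

Now the forecast, from structures alone. The forecaster reasoned that the methoxy group on C6 would ease the making of the carbonyl and would support the oxygen end while O5-C1 stretches. It reasoned, probably mistakenly, that the isopropoxy group on C4 would stabilise the three-carbon fragment as that fragment takes on cationic or radical-like character; such character sits on the ends of an allyl unit, so a donor on the middle carbon can do little for it. From both groups the forecaster expected a stretched breaking bond and a still longer gap between C2 and C7. The forecaster judged that breaking would be advanced and making only partly done, and it concluded that the saddle point should count as central overall. For the barrier the forecaster assumed a typical value for a chair of this kind of shift, which, on its reasoning, the two alkoxy groups should lower somewhat. It expected the boat to cost extra through eclipsing and a flagpole-like contact between the ester side and the allyl side, and that extra was added to the chair estimate to give the guess.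

On to the optimised saddle point, geometry before energy. It has a single imaginary frequency of 419i cm-1, which is what a proper transition state needs. For the new carbon-carbon bond the structure has C2-C7 measuring 2.54 Å at the transition state; for reference, the finished bond is C2-C7 measuring 1.53 Å at the product end of the path. The blind forecast of 2.25 Å for C2-C7 at the transition state came out 0.29 Å too short. The ether bond starts out as O5-C1 measuring 1.41 Å at the reactant end of the path, and the saddle point has O5-C1 measuring 1.92 Å at the transition state. On this second distance, the forecast of 1.95 Å for O5-C1 came out 0.03 Å too long, which counts as a hit.

Next question: how far has each bond come by then? A note on definitions: by bond order is meant the Wiberg bond order in the IAO basis, by charge the IAO charge, at B3LYP-D3(BJ)/def2-SVP. The analysis finds C2-C7 with a bond order of 0.24 at the transition state and O5-C1 with a bond order of 0.44. As progress, C2-C7 has made 24% of its change in bond order, whereas O5-C1 has made 53% of its change in bond order. Over both, the two forming and breaking bonds have made 39% of their change in bond order on average. Regarding where the saddle point sits on the path, the blind forecast that the transition state would be central does not hold: the saddle point is early.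

Last, the height. Convention for my notes: unless something else is named, an energy here is a free energy (harmonic, 1 M) at ωB97M-V/def2-TZVP on geometries from B3LYP-D3(BJ)/def2-SVP in the gas phase, and a barrier is counted from the reactant at its lowest located minimum. The climb through the boat comes out as a barrier in free energy (harmonic, 1 M) above the reactant at its lowest located minimum at ωB97M-V/def2-TZVP//B3LYP-D3(BJ)/def2-SVP in the gas phase that comes to 30.5 kcal/mol. The blind forecast of 28.0 kcal/mol for the barrier in free energy (harmonic, 1 M) above the reactant at its lowest located minimum at ωB97M-V/def2-TZVP//B3LYP-D3(BJ)/def2-SVP in the gas phase came out 2.5 kcal/mol too low.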